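Seeing `[H]/N=[C:4](/N)[N@H+:3]([O-:9])CC` next to `[H]/N=[C:4](/N)[O:9][NH:3]CC`, the forecaster thought at once of a carbon hopping from nitrogen to the neighbouring oxygen. As drawn, N3 carries a formal positive charge, a hydrogen and the ethyl group, and O9 sits on it with a formal negative charge. C4 is bonded to N3 and bears two further nitrogens. In the product C4 is attached to O9, and N3 is neutral. Two bonds change: C4-O9 forms and N3-C4 breaks, and the three reacting atoms make a ring of three at the transition state.

The forecaster reasoned that the two nitrogens on C4 could take up positive character at the migrating carbon, and that this should make the partial loss of its link to N3 cheaper. It thought that the negatively charged oxygen would be a strong nucleophile already close to its target, so that the main cost should be the geometry of the small ring. The forecaster expected the removal of the charge separation to give a driving force that would trim the barrier somewhat. On geometry, the forecaster pictured a carbon shared almost evenly between the two heteroatoms, with both partial bonds expected to be stretched beyond ordinary single bonds. It guessed that the breaking bond would be the shorter of the two. The forecaster argued that the cyclic nature of the shift would keep the saddle point near the middle of the path.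

Now to what the calculation gives, beginning with the geometry. The bond to nitrogen starts with N3-C4 measuring 1.54 Å at the reactant end of the path. At the saddle point the calculation gives N3-C4 measuring 1.59 Å at the transition state. On this distance, the forecast of 1.80 Å for N3-C4 came out 0.21 Å too long. The new link to oxygen appears there as C4-O9 measuring 1.67 Å. On this distance, the forecast of 1.90 Å for C4-O9 came out 0.23 Å too long. The path then ends with C4-O9 measuring 1.39 Å at the product end of the path.

Distances alone leave open how much bonding has been exchanged. For that question, by bond order is meant the Wiberg bond order in the IAO basis, by charge the IAO charge, at B3LYP-D3(BJ)/def2-SVP. The calculation gives C4-O9 with a bond order of 0.48 at the transition state and N3-C4 with a bond order of 0.63. Set against the end points, C4-O9 has covered 46% of the way to its product bond order, while N3-C4 has covered 23% of the way to its product bond order. On average the two forming and breaking bonds stand at 35% of their change in bond order. On the place of the saddle point along the path: the blind forecast that the transition state would be central does not hold: the saddle point is early.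

What remains is the height of the climb. For the energies, the level is M06-2X/def2-TZVP//B3LYP-D3(BJ)/def2-SVP in the gas phase and the energies are given in electronic energy, unless something else is named; a barrier is counted from the minimum at the reactant end of the path. The calculation gives a reaction energy in electronic energy between the minima at the two ends of the path at M06-2X/def2-TZVP//B3LYP-D3(BJ)/def2-SVP in the gas phase that comes to -21.0 kcal/mol. For the shift itself it gives a 27.2 kcal/mol barrier in electronic energy above the minimum at the reactant end of the path at M06-2X/def2-TZVP//B3LYP-D3(BJ)/def2-SVP in the gas phase. On the barrier: the blind forecast of 27.0 kcal/mol for the barrier in electronic energy above the minimum at the reactant end of the path at M06-2X/def2-TZVP//B3LYP-D3(BJ)/def2-SVP in the gas phase came out 0.2 kcal/mol too low, which counts as a hit.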